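`CCC[N+:3]([B-:7](F)(F)[CH2:4][CH:1]=[CH2:9])=[CH2:2]`

I start at the reacting atoms. The boron atom B7 carries two fluorines and an allyl group, bound through its methylene end C4. Its neighbour N3 carries a propyl group and stands double-bonded to the methylene carbon C2. Boron bears the formal minus charge, nitrogen the formal plus. The other end of the allyl group is C9, doubly bonded to C1. Now I write the step out: `CCC[N+:3]([B-:7](F)(F)[CH2:4][CH:1]=[CH2:9])=[CH2:2]>>CCC[N:3]([B:7](F)F)[CH2:2][CH2:9][CH:1]=[CH2:4]`. As drawn, from left to right, this step is a transfer of the allyl group from boron to the imine carbon within the adduct of an allylborane with an imine, over a ring of six, giving an aminoborane.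

I read the changes off the drawing. C9-C2 forms. C4-B7 breaks. C1-C4 rises to a double bond. C9-C1 drops to a single bond, and so does N3-C2. Boron and nitrogen stay joined, and both formal charges are gone in the product. Nitrogen there carries the boron group, the propyl group and a chain of four carbons ending in the double bond C1-C4. The reacting atoms form a ring of six, and the calculation has it as a chair.

One saddle point stands between the two ends. How high is it? Is that height one number or several? What does it come to when the level changes over the same geometries? Where does the product end up?

I need an energy now, and I count it this way: unless something else is named, an energy here is an electronic energy at ωB97M-V/def2-TZVP on geometries from B3LYP-D3(BJ)/def2-SVP in the gas phase and a barrier is counted from the reactant at its lowest located minimum. Over this saddle point the calculation finds an 8.9 kcal/mol barrier above the reactant at its lowest located minimum, in electronic energy at ωB97M-V/def2-TZVP//B3LYP-D3(BJ)/def2-SVP in the gas phase.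

I hold the geometries fixed and change the level alone. With the saddle point and the minima on both sides kept as optimised at B3LYP-D3(BJ)/def2-SVP, the barrier in electronic energy above the reactant at its lowest located minimum in the gas phase comes to 5.8 kcal/mol at B3LYP-D3(BJ)/def2-SVP, 6.3 kcal/mol at M06-2X/6-31G(d), 8.7 kcal/mol at ωB97X-D/6-311+G(d,p) and 8.9 kcal/mol at ωB97M-V/def2-TZVP.

I take the shifts one at a time, each against the level of the geometries. Set against B3LYP-D3(BJ)/def2-SVP, M06-2X/6-31G(d)//B3LYP-D3(BJ)/def2-SVP moves the barrier, counted from the reactant at its lowest located minimum, by 0.5 kcal/mol: the two values count as about the same; both barriers are in electronic energy in the gas phase. I note that and go on to the other one. Set against B3LYP-D3(BJ)/def2-SVP, ωB97X-D/6-311+G(d,p)//B3LYP-D3(BJ)/def2-SVP raises the barrier, counted from the reactant at its lowest located minimum, by 2.9 kcal/mol; both barriers are in electronic energy in the gas phase.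

That closes the barrier. Now I turn to where the step leads.

The step has a reaction energy that comes to -22.4 kcal/mol between the minima at the two ends of the path, in electronic energy at B3LYP-D3(BJ)/def2-SVP in the gas phase.

It has a reaction energy that comes to -23.3 kcal/mol between the minima at the two ends of the path, in electronic energy at ωB97M-V/def2-TZVP//B3LYP-D3(BJ)/def2-SVP in the gas phase.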